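`[CoH:3]<-1(<-[C-]#[O+])(<-[C-:6]#[O+])(<-[CH2:4]=[CH:1]1CNC([C@H]1NC(=O)CC1)=O)<-[P:5](C)(c1ccccc1)C`

Every group on cobalt apart from the hydride and the alkene stays bonded to it, C1-C4 stays intact, and the side chain on C1 keeps its amide and its lactam ring. The step, from an alkene hydride complex of cobalt to a cobalt alkyl, is `[CoH:3]<-1(<-[C-]#[O+])(<-[C-:6]#[O+])(<-[CH2:4]=[CH:1]1CNC([C@H]1NC(=O)CC1)=O)<-[P:5](C)(c1ccccc1)C>>[Co:3](<-[C-]#[O+])(<-[P:5](C)(C)c1ccccc1)(<-[C-:6]#[O+])[C@@H:1](CNC(=O)[C@H]1NC(=O)CC1)[CH3:4]`. As drawn, the step is an insertion of an alkene into a cobalt-hydrogen bond that gives the branched alkyl. The ligands of Co3 at the start include dimethylphenylphosphine and two carbon monoxide ligands. On Co3, P5 starts beside H3. The alkene starts turned across the bond from Co3 to H3 and must line up on the way. C4-H3 forms while Co3-H3 and Co3-C4 turn into an agostic contact. At the end H3 and C4 are held by Co3 in an agostic contact, which the drawing omits. Both energies and geometries come from a neural network potential, OrbMol v2; OrbMol v2 aims to copy ωB97M-V/def2-TZVPD, and a small network taught at that level on like steps corrected geometries and energies alike. One arrangement of the ligands was computed. All three points were computed with paired spins, as a singlet. Zero-point energy is missing from the electronic energies, while a hydrogen moves in this step.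

The forecaster had the drawing, the kind of step, the method and a note on the starting form, but no number. The forecaster read the start as a saturated hydride holding the alkene and the end as an unsaturated branched alkyl, with the lost alkene donation repaid by the new metal-carbon bond at C1 and probably by a weak agostic contact. It judged the step only mildly exothermic, since a branched alkyl is crowded and P5 sits nearby. Hydride migration on a late first-row metal seemed easy once the alkene lay parallel to the metal-hydrogen bond, and the carbonyls, by holding the metal's electrons back, were taken to make the required turn fairly cheap. The start was a relaxed, misaligned minimum, so the forecaster added the cost of that turn directly to the intrinsic migration barrier. P5 was thought to add some pressure yet make the hydride more mobile, and the substituent on C1 had to swing toward the metal at a little strain. The saddle point was pictured as a tight cyclic arrangement with H3 still largely on the metal, its bond to the metal only slightly stretched and the bond from C4 to H3 long but clearly developing.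

Barriers are counted from the starting form, in gas-phase electronic energy. The path crosses a saddle point 9.5 kcal/mol above the start. The path was followed from a single starting conformer. For the barrier the guess stood at 12.0 kcal/mol, 2.5 kcal/mol too high. The second minimum sits 1.4 kcal/mol below the first. On end minus start the forecaster said -4.0 kcal/mol, which is 2.6 kcal/mol too low. C4-H3 is 1.68 Å in the transition state and 1.17 Å in the second minimum. The forecast of 1.70 Å for C4-H3 at the transition state ended up 0.02 Å too long. Co3-H3 runs from 1.47 Å through 1.49 Å in the transition state to 1.76 Å. The guess for Co3-H3 at the transition state, 1.53 Å, lay 0.04 Å too long. At the transition state Co3-C4 reads 2.12 Å; it is 2.04 Å in the first minimum and 2.21 Å in the second minimum. At the saddle point Co3-C1 is 2.08 Å, in the second minimum 1.95 Å. In the first minimum C1-C4 is 1.40 Å, at the saddle point 1.40 Å, in the second minimum 1.50 Å. Co3-C6 is 1.82 Å in the first minimum, 1.77 Å in the transition state and 1.75 Å in the second minimum. The angle C1-Co3-H3 is 88° in the transition state. The angle Co3-H3-C4 is 84° at the transition state. The drawing fixed which carbon ends on cobalt, and the calculation did not choose it.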